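`[CH3:4][OH:1].FC(F)(F)[C:5](C1OCCO1)=[O:8]>>[CH2:4]=[O:1].FC(F)(F)[C@H:5](C1OCCO1)[OH:8]`

`[CH3:4][OH:1].CC(=O)OC[C:5](C(F)(F)F)=[O:8]>>[CH2:4]=[O:1].CC(=O)OC[C@@H:5](C(F)(F)F)[OH:8]`

Each of the two reactions drawn here, read from left to right, is an uncatalysed transfer of two hydrogens from an alcohol to a carbonyl group.

The single change between the two structures is the group on C5: a 1,3-dioxolan-2-yl group in the 1,3-dioxolan-2-yl member, an acetoxymethyl group in the acetoxymethyl member. The first of these groups is a saturated ring of five atoms, two of them oxygen, attached through the carbon that lies between those two oxygens. The second is a methylene carbon bearing the single-bonded oxygen of an acetate ester. C5 is the carbonyl carbon of the ketone, and the changed group sits directly on it, on an atom that gains a bond in the reaction. A trifluoromethyl group is the other substituent on C5 in both members. The alcohol in both is methanol, in which C4 carries O1 and H4, and O1 carries H1. In both members H4-C5 and H1-O8 form, while H4-C4 and O1-H1 break. C4-O1 rises to a double bond, and C5-O8 drops to a single bond. The ring and the ester group keep all their bonds as drawn. The products are formaldehyde and a secondary alcohol, in which C5 carries the former H4, the hydroxyl oxygen O8, the trifluoromethyl group and the changed group.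

Gaps of 1.0 kcal/mol or less are left uncalled; a barrier means, for both members, the height above the separated molecules; the numbers compared are electronic energies in the gas phase; both levels are asked on one set of geometries, optimised at B3LYP-D3(BJ)/def2-SVP. At B3LYP/def2-SVP one finds a barrier of 18.9 kcal/mol for the 1,3-dioxolan-2-yl member and of 20.5 kcal/mol for the acetoxymethyl member; between the two lies a gap of 1.6 kcal/mol, the 1,3-dioxolan-2-yl member being the lower. The 1,3-dioxolan-2-yl member's barrier stands at 13.8 kcal/mol and the acetoxymethyl member's at 15.7 kcal/mol at B3LYP-D3(BJ)/def2-SVP; the gap is 1.9 kcal/mol, and the lower barrier is the 1,3-dioxolan-2-yl member's. Between B3LYP/def2-SVP and B3LYP-D3(BJ)/def2-SVP the two barriers move by -5.1 kcal/mol (the 1,3-dioxolan-2-yl member) and -4.8 kcal/mol (the acetoxymethyl member); the acetoxymethyl member's barrier less the 1,3-dioxolan-2-yl member's makes a gap of +1.6 kcal/mol before the change and of +1.9 kcal/mol after, a move of 0.3 kcal/mol. For the 250 pairs counted in this class, which 226 reactions make up, by size, the median move is 5.2 kcal/mol for a barrier and 0.6 kcal/mol for a gap, and eight gaps of ten move by 1.2 kcal/mol or less; the order that is called at B3LYP/def2-SVP, in 144 pairs, stands at B3LYP-D3(BJ)/def2-SVP in 111, is turned round in none and is too close to call in 33; the count holds this pair too. Turning to a further pair of the class, the gap at B3LYP/def2-SVP stands for the gap at B3LYP-D3(BJ)/def2-SVP, give or take 1.2 kcal/mol in eight cases of ten; the barriers themselves move at least twice as far: 5.2 kcal/mol in the median against 0.6 kcal/mol; these numbers are on the change of level alone, not on how true either level is. With 0.3 kcal/mol, the move of this pair's gap lies within the 1.2 kcal/mol that eight of ten keep; and the order stands: the lower barrier is the 1,3-dioxolan-2-yl member's at B3LYP/def2-SVP and at B3LYP-D3(BJ)/def2-SVP.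

How often such an estimate holds was counted on some computed cases of the class; for further cases it may hold less often.

On the same geometries the more reliable ωB97M-V/def2-TZVP gives barriers of 23.6 kcal/mol for the 1,3-dioxolan-2-yl member and 25.4 kcal/mol for the acetoxymethyl member.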